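`C[CH:8]=[N+:3]=[N-:2].CCO[CH:6]=[C:7](C)C`

Five atoms form the ring in which the bonds change, C8, N3, N2, C7 and C6, in the reaction `C[CH:8]=[N+:3]=[N-:2].CCO[CH:6]=[C:7](C)C>>CCO[C@H:6]1[C@@H:8](C)[N:3]=[N:2][C:7]1(C)C`. As drawn, from left to right, this step is a 1,3-dipolar cycloaddition of a diazo compound to an alkene. Reading the drawing: C8 carries a methyl group, and N2 is the terminal nitrogen of the diazo compound. On the alkene, C6 carries the ethoxy group and C7 carries two methyl groups. Two bonds form, C8-C6 and N2-C7. C8-N3 drops to a single bond, and C6-C7 drops to a single bond.

So how high is the barrier of this step? Asked like that, the question is incomplete. Which kind of energy do I mean, and where does the count start? Convention for these notes: the level is ωB97M-V/def2-TZVP//B3LYP-D3(BJ)/def2-SVP in the gas phase, the energies are given in electronic energy and a barrier is counted from the separated molecules, unless something else is named. For this saddle point the calculation gives a barrier of 18.2 kcal/mol in electronic energy above the separated molecules at ωB97M-V/def2-TZVP//B3LYP-D3(BJ)/def2-SVP in the gas phase.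

Now the same saddle point and the same zero, one kind of energy at a time. With the zero-point term included, I get a barrier of 19.4 kcal/mol in electronic energy with zero-point energy above the separated molecules at ωB97M-V/def2-TZVP//B3LYP-D3(BJ)/def2-SVP in the gas phase. Enthalpy puts it at a barrier of 18.7 kcal/mol in enthalpy above the separated molecules at ωB97M-V/def2-TZVP//B3LYP-D3(BJ)/def2-SVP in the gas phase. Definition for later: the next quantity is the difference between the saddle point and its starting state at a stated temperature and standard state, the one that enters the rate constant in transition state theory. Here the step has a barrier of 32.7 kcal/mol in free energy (harmonic, 1 atm) above the separated molecules at ωB97M-V/def2-TZVP//B3LYP-D3(BJ)/def2-SVP in the gas phase. The treatment of the low modes is the next switch, and it yields a barrier of 32.9 kcal/mol in free energy (low modes after Grimme, 1 atm) above the separated molecules at ωB97M-V/def2-TZVP//B3LYP-D3(BJ)/def2-SVP in the gas phase. Back with the harmonic modes and a changed standard state, the entry is a barrier of 30.8 kcal/mol in free energy (harmonic, 1 M) above the separated molecules at ωB97M-V/def2-TZVP//B3LYP-D3(BJ)/def2-SVP in the gas phase. Both switches at once yield a barrier of 31.0 kcal/mol in free energy (low modes after Grimme, 1 M) above the separated molecules at ωB97M-V/def2-TZVP//B3LYP-D3(BJ)/def2-SVP in the gas phase.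

All of those start from the separated molecules. The path also offers a second zero. Counted from there, the saddle point has a barrier of 22.5 kcal/mol in electronic energy above the complex of the two partners at ωB97M-V/def2-TZVP//B3LYP-D3(BJ)/def2-SVP in the gas phase. The enthalpy entry from that zero is a barrier of 21.6 kcal/mol in enthalpy above the complex of the two partners at ωB97M-V/def2-TZVP//B3LYP-D3(BJ)/def2-SVP in the gas phase. The free energy entry from that zero is a barrier of 26.5 kcal/mol in free energy (harmonic, 1 atm) above the complex of the two partners at ωB97M-V/def2-TZVP//B3LYP-D3(BJ)/def2-SVP in the gas phase. How far apart do the two zeros lie? Counted from the complex of the two partners the barrier in electronic energy at B3LYP-D3(BJ)/def2-SVP in the gas phase is 6.1 kcal/mol higher than counted from the separated molecules. The depth of the complex is no sharp number here: in a double-zeta basis close partners borrow each other's basis functions, and that lowers both the complex and the transition state by a few kcal/mol against the separated molecules.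

Last, the other end of the path, the five-membered ring of the product. The step has a reaction energy of -35.1 kcal/mol in electronic energy between the minima at the two ends of the path at ωB97M-V/def2-TZVP//B3LYP-D3(BJ)/def2-SVP in the gas phase. The step also shows a reaction energy of -26.1 kcal/mol in electronic energy between the minima at the two ends of the path at B3LYP-D3(BJ)/def2-SVP in the gas phase.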